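What happens to the bonds when `C[c:4]1[n:6][cH:5][cH:10][n:2][n:9]1` meets `[CH2:3]=[C:11](C)COC`, and how high is the barrier?

Good question; let us begin with the drawings. In the triazine ring, C4 carries a methyl group and stands between the two nitrogens N6 and N9. Across the ring sits C10, which carries a hydrogen and is bonded to N2 and C5. The nitrogens N9 and N2 are bonded to each other. In the alkene, C3 is a methylene end, while C11 carries a methyl group and a methoxymethyl group.

Now compare the product as drawn, `COC[C@@:11]1(C)[CH2:3][C@@H:10]2[CH:5]=[N:6][C@@:4]1(C)[N:9]=[N:2]2`. C4 is now bonded to C11 and C10 to C3, so two new carbon-carbon bonds form and the alkene carbons bridge two opposite atoms of the ring. Nothing leaves: the product contains every atom of both partners. Inside the old ring, N9-N2 rises to a double bond, and so does N6-C5. C4-N9, C4-N6, N2-C10 and C5-C10 each drop to a single bond, and C11-C3 drops to a single bond as well.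

That leaves three things open. How high is the barrier? Where on the path does the transition state lie? And do the two new bonds change together or one after the other?

Before we walk along the path, we need to fix our terms. The level is B3LYP-D3(BJ)/def2-SVP in the gas phase and the energies are given in electronic energy, unless something else is named; a barrier is counted from the complex of the two partners. Bond orders are Wiberg bond orders in the IAO basis.

Take the position of the transition state. The transition state lies at 51% of the stretch of the path in which the bonds change. Judged by how far the bond changes have come, the transition state is central.

In this part of the path, look at the gaps between the alkene carbons and the two opposite ring atoms, C4 and C10. 51% into the stretch of the path in which the bonds change, the electronic energy at B3LYP-D3(BJ)/def2-SVP in the gas phase stands at 24.6 kcal/mol above the complex of the two partners; C4-C11 is 2.30 Å long (bond order 0.32), C10-C3 is 2.01 Å long (0.47).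

Now for the height of the climb. The calculation gives a 24.6 kcal/mol barrier in electronic energy above the complex of the two partners at B3LYP-D3(BJ)/def2-SVP in the gas phase. Beside that stands a 27.2 kcal/mol barrier in electronic energy above the complex of the two partners at ωB97M-V/def2-TZVP//B3LYP-D3(BJ)/def2-SVP in the gas phase.

Next comes the sequence of the two new bonds. C4-C11 is half changed at 63% of the stretch of the path in which the bonds change, and C10-C3 is half changed at 52% of that stretch. As for the overall profile, the path runs in one stage.

Finally, go on towards the product end and look once more at the same two contacts, C4-C11 and C10-C3. 97% into the stretch of the path in which the bonds change, the electronic energy at B3LYP-D3(BJ)/def2-SVP in the gas phase stands at 3.4 kcal/mol above the complex of the two partners; C4-C11 is 1.80 Å long (bond order 0.80), C10-C3 is 1.58 Å long (0.93).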